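Start with the drawing: `C1CC1/[CH:7]=[CH:5]/[O:9][CH2:2][C:8]#[CH:3]>>C1CC1[C@@H:7]([CH:3]=[C:8]=[CH2:2])[CH:5]=[O:9]`. On the left side a cyclopropyl ring sits on C7, C7 is double-bonded to C5, and C5 carries O9. O9 links on to the methylene carbon C2, and C2 carries C8, the inner carbon of a terminal alkyne that ends in C3. On the right side C7 bears the cyclopropyl ring, one hydrogen, C5 and C3. C5 is now an aldehyde carbon with O9 as its oxygen, and C3, C8 and C2 make up an allene. The drawn changes are plain. C7-C3 forms and O9-C2 breaks. C5-O9 rises to a double bond, C7-C5 drops to a single bond, C8-C3 drops from a triple to a double bond, and C2-C8 gains double-bond character. The six atoms C7, C5, O9, C2, C8 and C3 make a ring at the transition state.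

The step drawn here, read from left to right, is a propargyl Claisen-type [3,3]-sigmatropic rearrangement to an allene.

The forecaster reasoned that the barrier would come from bending the linear alkyne toward C7 and lengthening the carbon-oxygen bond. It thought an alkyne should be somewhat harder to rearrange than an alkene, since making an allene would cost energy. The cyclopropyl group was expected to perturb the step only mildly. The forecaster argued that trading a carbon-oxygen single bond and a carbon-carbon double bond for a carbonyl double bond and a carbon-carbon single bond should pay well. It expected part of that gain to go back in turning the alkyne into the allene, and it judged the step clearly exothermic.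

A convention for everything below: barriers are counted from the reactant at its lowest located minimum; unless something else is named they are given in electronic energy, in the gas phase, at ωB97M-V/def2-TZVP//B3LYP-D3(BJ)/def2-SVP. For the saddle point of this step the calculation finds a 30.3 kcal/mol barrier in electronic energy above the reactant at its lowest located minimum at ωB97M-V/def2-TZVP//B3LYP-D3(BJ)/def2-SVP in the gas phase. On the barrier height, the blind forecast of 30.0 kcal/mol for the barrier in electronic energy above the reactant at its lowest located minimum at ωB97M-V/def2-TZVP//B3LYP-D3(BJ)/def2-SVP in the gas phase lies 0.3 kcal/mol under the calculated value and counts as a hit.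

Now the kinds of energy. With zero-point energy included, the calculation gives a 28.3 kcal/mol barrier in electronic energy with zero-point energy above the reactant at its lowest located minimum at ωB97M-V/def2-TZVP//B3LYP-D3(BJ)/def2-SVP in the gas phase. The enthalpy of activation is the difference in enthalpy between transition state and reactant, meaning electronic energy plus the zero-point and thermal terms. Next comes a 28.0 kcal/mol barrier in enthalpy above the reactant at its lowest located minimum at ωB97M-V/def2-TZVP//B3LYP-D3(BJ)/def2-SVP in the gas phase. Free energy in its harmonic form stands at a 29.1 kcal/mol barrier in free energy (harmonic, 1 atm) above the reactant at its lowest located minimum at ωB97M-V/def2-TZVP//B3LYP-D3(BJ)/def2-SVP in the gas phase. Redoing the low modes gives a 28.7 kcal/mol barrier in free energy (low modes after Grimme, 1 atm) above the reactant at its lowest located minimum at ωB97M-V/def2-TZVP//B3LYP-D3(BJ)/def2-SVP in the gas phase. On the molar standard state, the harmonic treatment has a 29.1 kcal/mol barrier in free energy (harmonic, 1 M) above the reactant at its lowest located minimum at ωB97M-V/def2-TZVP//B3LYP-D3(BJ)/def2-SVP in the gas phase. The low-mode treatment there has a 28.7 kcal/mol barrier in free energy (low modes after Grimme, 1 M) above the reactant at its lowest located minimum at ωB97M-V/def2-TZVP//B3LYP-D3(BJ)/def2-SVP in the gas phase.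

Now where the step leads. The step has a reaction energy in electronic energy between the minima at the two ends of the path at ωB97M-V/def2-TZVP//B3LYP-D3(BJ)/def2-SVP in the gas phase that comes to -22.8 kcal/mol. The path also shows a reaction energy in electronic energy between the minima at the two ends of the path at B3LYP-D3(BJ)/def2-SVP in the gas phase that comes to -23.5 kcal/mol. The two sides give a reaction energy in electronic energy between the separate, relaxed molecules of the two sides at ωB97M-V/def2-TZVP//B3LYP-D3(BJ)/def2-SVP in the gas phase that comes to -22.5 kcal/mol. The blind forecast of -16.0 kcal/mol for the reaction energy in electronic energy between the separate, relaxed molecules of the two sides at ωB97M-V/def2-TZVP//B3LYP-D3(BJ)/def2-SVP in the gas phase lies 6.5 kcal/mol over the calculated value.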